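Look at the two molecules as drawn, `CC(C)(C)[CH:8]=[N+:6]=[N-:3]` and `FC(F)(F)[C:2]#[CH:1]`. What sits next to the reacting atoms? C8 carries a hydrogen and a tert-butyl group and is joined to N6, and N6 is joined to the end nitrogen N3. On the alkyne, C1 carries only a hydrogen and C2 carries the trifluoromethyl group. In the product `CC(C)(C)[C@@H:8]1[N:6]=[N:3][C:2](C(F)(F)F)=[CH:1]1` the bond C8-C1 forms and the bond N3-C2 forms, so a ring closes. C1-C2 drops to a double bond, and C8-N6 drops to a single bond.

What would you say about the energies with no computer at hand? The forecaster reasoned that the diazo carbon would be the nucleophilic end of the dipole. It reasoned that the trifluoromethyl group would make the hydrogen-bearing alkyne carbon the electrophilic site, and that this pairing should ease the climb. The forecaster thought that the tert-butyl group and the bending of the linear alkyne would keep the climb from vanishing. The forecaster argued that trading two pi bonds for two sigma bonds should release much energy, and that the double bond kept in the ring should add to this.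

Now you need a convention: the level is ωB97M-V/def2-TZVP//B3LYP-D3(BJ)/def2-SVP in the gas phase and the energies are given in electronic energy, unless something else is named; a barrier is counted from the separated molecules. For this saddle point the calculation finds a barrier in electronic energy above the separated molecules at ωB97M-V/def2-TZVP//B3LYP-D3(BJ)/def2-SVP in the gas phase that comes to 8.2 kcal/mol. On the height of the climb, the blind forecast of 12.0 kcal/mol for the barrier in electronic energy above the separated molecules at ωB97M-V/def2-TZVP//B3LYP-D3(BJ)/def2-SVP in the gas phase was 3.8 kcal/mol too high. And the other side of the path? There the products give a reaction energy in electronic energy between the separate, relaxed molecules of the two sides at ωB97M-V/def2-TZVP//B3LYP-D3(BJ)/def2-SVP in the gas phase that comes to -64.2 kcal/mol. The blind forecast of -52.0 kcal/mol for the reaction energy in electronic energy between the separate, relaxed molecules of the two sides at ωB97M-V/def2-TZVP//B3LYP-D3(BJ)/def2-SVP in the gas phase was 12.2 kcal/mol too high.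

From where else can you count? The two partners form a complex, and from that zero you get a barrier in electronic energy above the complex of the two partners at ωB97M-V/def2-TZVP//B3LYP-D3(BJ)/def2-SVP in the gas phase that comes to 11.5 kcal/mol. At the level of the geometry itself, counted from the complex of the two partners the barrier in electronic energy at B3LYP-D3(BJ)/def2-SVP in the gas phase is 5.1 kcal/mol higher than counted from the separated molecules. One caution: in a basis of this size each partner borrows the other's basis functions once the two are close, which lowers the complex and the transition state by a few kcal/mol against the separated molecules (basis-set superposition).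

What do other levels make of the same geometries? Side by side, the barrier in electronic energy above the separated molecules in the gas phase, always with the saddle point and the minima on both sides as optimised at B3LYP-D3(BJ)/def2-SVP, comes to 5.2 kcal/mol at B3LYP-D3(BJ)/def2-SVP, 9.4 kcal/mol at M06-2X/def2-TZVP, 4.4 kcal/mol at PBE0-D3(BJ)/def2-SVP and 8.2 kcal/mol at ωB97M-V/def2-TZVP. Taking the shifts one at a time, set against B3LYP-D3(BJ)/def2-SVP, M06-2X/def2-TZVP//B3LYP-D3(BJ)/def2-SVP raises the barrier, counted from the separated molecules, by 4.2 kcal/mol, both in electronic energy in the gas phase. For the remaining functional, set against B3LYP-D3(BJ)/def2-SVP, PBE0-D3(BJ)/def2-SVP//B3LYP-D3(BJ)/def2-SVP moves the barrier, counted from the separated molecules, by 0.8 kcal/mol, which counts as about the same, both in electronic energy in the gas phase.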